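`CC(C)C[N+:4]([B-:1](Cl)(Cl)[CH2:2][CH:5]=[CH2:6])=[CH2:3]`

The reactant end of the path is one molecule in which B1 and N4 are bonded to each other, with a formal negative charge on B1 and a formal positive charge on N4. Besides N4, B1 carries two chlorine atoms and the allyl chain through its methylene carbon C2; C2 is joined to C5, and C5 is double-bonded to the terminal carbon C6. N4 carries an isobutyl group and a double bond to the methylene carbon C3. The whole step, drawn with these labels, is `CC(C)C[N+:4]([B-:1](Cl)(Cl)[CH2:2][CH:5]=[CH2:6])=[CH2:3]>>CC(C)C[N:4]([B:1](Cl)Cl)[CH2:3][CH2:6][CH:5]=[CH2:2]`. The step drawn here, read from left to right, is a transfer of the allyl group from boron to the imine carbon within the adduct of an allylborane with an imine, over a ring of six, giving an aminoborane.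

The drawing says which bonds must change. C6-C3 forms and C2-B1 breaks. C5-C2 rises to a double bond, C6-C5 drops to a single bond, and N4-C3 drops to a single bond. Counted along these bonds, the reacting atoms B1, C2, C5, C6, C3 and N4 form a ring of six. In the product, B1 and N4 carry no formal charge, and the allyl chain is bonded to C3 through C6, with C2 as its new terminal carbon.

From here on, unless something else is named, an energy here is an electronic energy at B3LYP-D3(BJ)/def2-SVP in the gas phase and a barrier is counted from the minimum at the reactant end of the path. Likewise, the bond orders are of Wiberg's kind, in the IAO basis and the charges are IAO charges. Watching C3, C6 and C2 on the climb, one finds that at 25% of the stretch of the path in which the bonds change, the electronic energy at B3LYP-D3(BJ)/def2-SVP in the gas phase is 4.4 kcal/mol above the minimum at the reactant end of the path, with C6-C3 at 2.24 Å (bond order 0.28), C2-B1 at 1.71 Å (0.76).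

Where does the transition state lie? The transition state lies at 39% of the stretch of the path in which the bonds change. The saddle point carries a 6.0 kcal/mol barrier above the minimum at the reactant end of the path, in electronic energy at B3LYP-D3(BJ)/def2-SVP in the gas phase. Beside that stands an 8.5 kcal/mol barrier above the minimum at the reactant end of the path, in electronic energy at ωB97M-V/def2-TZVP//B3LYP-D3(BJ)/def2-SVP in the gas phase. The reacting atoms there lie roughly as in the chair form of cyclohexane.

Which of the two bonds, C6-C3 or C2-B1, has come further at that point? At the transition state, C6-C3 is further along than C2-B1. And how far have the bond changes come there? Judged by how far the bond changes have come at the transition state, 37% on average (under 40% early, over 60% late), the transition state is early; the per cent of the stretch says where it lies on the way, which is another measure.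

Do C6-C3 and C2-B1 change together or one after the other? Along the path C2-B1 lags behind C6-C3. In numbers, C6-C3 is half changed at 41% of the stretch of the path in which the bonds change, and C2-B1 is half changed at 58% of that stretch. The path runs in one stage.

Then the gaze goes back to C3, C6 and C2, and at 99% of the stretch of the path in which the bonds change, the electronic energy at B3LYP-D3(BJ)/def2-SVP in the gas phase is 14.8 kcal/mol below the minimum at the reactant end of the path, with C6-C3 at 1.56 Å (bond order 0.96), C2-B1 at 2.60 Å (0.07). At 99% of that stretch the path is not yet at its end: the energy there lies 6.1 kcal/mol above the minimum at the product end of the path. The step has a -20.9 kcal/mol reaction energy between the minima at the two ends of the path, in electronic energy at B3LYP-D3(BJ)/def2-SVP in the gas phase.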